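`[Cl:1][C:3][Cl:2].CCC(=O)[C:9]#[C:7]C(F)(F)F`

Take the drawing first, and trust nothing beyond it. C3 carries two chlorines and nothing else. C9 carries an acyl group, C7 carries a trifluoromethyl group, and C9 and C7 are joined by a triple bond. The reaction as drawn is `[Cl:1][C:3][Cl:2].CCC(=O)[C:9]#[C:7]C(F)(F)F>>CCC(=O)[C:9]1=[C:7](C(F)(F)F)[C@:3]1([Cl:1])[Cl:2]`. As drawn, from left to right, this step is an addition of a singlet carbene to an alkyne (a cyclopropene forms). Two bonds form, C3-C9 and C3-C7. The ring in the drawn product has three members. On the right of the drawing, C7 and C9 are joined by a double bond. What does a drawing tell about how these bonds form? It names the atoms and stops there.

The forecaster went further. The forecaster reasoned that the carbene should act as an electrophile and lean its empty orbital toward the pi electrons. It reasoned that the acyl group on C9 would polarize the triple bond and that C3 should reach C7 first. The closing of C3-C9 was expected to come afterwards as a smooth descent, with a single saddle and a path in one stage. The forecaster thought that electron withdrawal from both ends should slow the carbene and raise the barrier. It judged that the deactivated alkyne would give a central transition state.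

Now to the calculation. Energies are given in electronic energy at B3LYP-D3(BJ)/def2-SVP in the gas phase, unless something else is named, and a barrier is counted from the complex of the two partners. Charges are IAO charges and bond orders are Wiberg bond orders in the IAO basis.

Where does C3 stand relative to C7 and C9? At 1% of the stretch of the path in which the bonds change the electronic energy at B3LYP-D3(BJ)/def2-SVP in the gas phase is 0.7 kcal/mol above the complex of the two partners, with C3-C9 at 2.93 Å (bond order 0.07), C3-C7 at 2.57 Å (0.08). Where does the transition state lie? The transition state comes at 15% of the stretch of the path in which the bonds change. The blind forecast that the transition state would be central does not hold: the two forming bonds have made 13% of their change in bond order at the transition state, on average: by that measure (under 40% early, over 60% late) it is early; where it lies on the way, in per cent of the stretch, is another measure. And what of C3-C7 against C3-C9 at that saddle? At the transition state, C3-C7 and C3-C9 are about equally far along. Do these two bonds change together or one after the other? The blind forecast that C3-C7 would change before C3-C9 along the path has the numbers leaning for it: they put C3-C7 ahead, though not by enough on every measure for a firm call. Where on the stretch, then, does each bond pass the midpoint of its change? C3-C7 reaches half of its change at 36% of the stretch of the path in which the bonds change, and C3-C9 reaches half of its change at 53% of that stretch. How many stages does the path have? The blind forecast that the path would run in one stage holds: the path has a single stage.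

How high is the climb? The computed climb comes out as a barrier of 3.5 kcal/mol in electronic energy above the complex of the two partners at ωB97M-V/def2-TZVP//B3LYP-D3(BJ)/def2-SVP in the gas phase. Beside it stands a barrier of 1.1 kcal/mol in electronic energy above the complex of the two partners at B3LYP-D3(BJ)/def2-SVP in the gas phase. The blind forecast of 11.0 kcal/mol for the barrier in electronic energy above the complex of the two partners at B3LYP-D3(BJ)/def2-SVP in the gas phase came out 9.9 kcal/mol too high.

What do C3-C9 and C3-C7 look like further on? At 26% of the stretch of the path in which the bonds change the electronic energy at B3LYP-D3(BJ)/def2-SVP in the gas phase is 0.4 kcal/mol above the complex of the two partners, with C3-C9 at 2.70 Å (bond order 0.22), C3-C7 at 2.15 Å (0.31). At 26% of that stretch the path is not yet at its end: the energy there lies 66.4 kcal/mol above the minimum at the product end of the path. The calculation gives a reaction energy in electronic energy between the minima at the two ends of the path at B3LYP-D3(BJ)/def2-SVP in the gas phase that comes to -66.0 kcal/mol.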